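I start with the drawing: `c1cc(/[CH:7]=[CH:6]/[CH2:5][SiH3:9])ccn1>>c1cc([C@@H:7]([SiH3:9])[CH:6]=[CH2:5])ccn1`. The silyl group sits on C5, a methylene carbon. C5 is joined to C6, and C6 is double-bonded to C7. C7 carries a pyridine ring, attached through the ring carbon opposite the nitrogen. On the right side, the silyl group stands on C7 and the double bond lies between C5 and C6.

As drawn, from left to right, this step is a 1,3-silyl shift of an allylsilane.

I read the changes off the two sides. Si9-C7 forms. Si9-C5 breaks. C5-C6 rises to a double bond. C6-C7 drops to a single bond.

Now I put down what is open. How high is the saddle point of this step? Does that height stay put when I change the kind of energy? From which minimum do I count it? Where does the step lead?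

I fix the terms now: energies are given in electronic energy at ωB97M-V/def2-TZVP//B3LYP-D3(BJ)/def2-SVP in the gas phase, unless something else is named, and a barrier is counted from the reactant at its lowest located minimum. I begin with the bare electronic energy. The step faces a barrier of 46.4 kcal/mol in electronic energy above the reactant at its lowest located minimum at ωB97M-V/def2-TZVP//B3LYP-D3(BJ)/def2-SVP in the gas phase.

Now I walk through the kinds of energy, one at a time. Zero-point energy comes in next, and I write down a barrier of 45.4 kcal/mol in electronic energy with zero-point energy above the reactant at its lowest located minimum at ωB97M-V/def2-TZVP//B3LYP-D3(BJ)/def2-SVP in the gas phase. Going from electronic energy to electronic energy with zero-point energy at B3LYP-D3(BJ)/def2-SVP in the gas phase moves the barrier, counted from the reactant at its lowest located minimum, by 1.0 kcal/mol, which counts as about the same.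

Enthalpy is my next stop. The enthalpy of activation is the enthalpy of the saddle point minus the enthalpy of the reactant. For this step I note a barrier of 44.9 kcal/mol in enthalpy above the reactant at its lowest located minimum at ωB97M-V/def2-TZVP//B3LYP-D3(BJ)/def2-SVP in the gas phase. Going from electronic energy to enthalpy at B3LYP-D3(BJ)/def2-SVP in the gas phase lowers the barrier, counted from the reactant at its lowest located minimum, by 1.5 kcal/mol.

I take the harmonic treatment next and get a barrier of 46.9 kcal/mol in free energy (harmonic, 1 atm) above the reactant at its lowest located minimum at ωB97M-V/def2-TZVP//B3LYP-D3(BJ)/def2-SVP in the gas phase. Going from electronic energy to free energy (harmonic, 1 atm) at B3LYP-D3(BJ)/def2-SVP in the gas phase moves the barrier, counted from the reactant at its lowest located minimum, by 0.5 kcal/mol, which counts as about the same.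

Now the low modes. The treatment after Grimme brings a barrier of 46.3 kcal/mol in free energy (low modes after Grimme, 1 atm) above the reactant at its lowest located minimum at ωB97M-V/def2-TZVP//B3LYP-D3(BJ)/def2-SVP in the gas phase.

Last comes the standard state. For the harmonic treatment I write a barrier of 46.9 kcal/mol in free energy (harmonic, 1 M) above the reactant at its lowest located minimum at ωB97M-V/def2-TZVP//B3LYP-D3(BJ)/def2-SVP in the gas phase. For the low modes after Grimme I write a barrier of 46.3 kcal/mol in free energy (low modes after Grimme, 1 M) above the reactant at its lowest located minimum at ωB97M-V/def2-TZVP//B3LYP-D3(BJ)/def2-SVP in the gas phase.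

Where does the count start? This step has one molecule on the left, so I have no two partners to pull apart. Every number so far stands on the reactant at its lowest located minimum. The minimum at the reactant end of the path is a starting point of its own. Counted from there, the step has a barrier of 46.3 kcal/mol in electronic energy above the minimum at the reactant end of the path at ωB97M-V/def2-TZVP//B3LYP-D3(BJ)/def2-SVP in the gas phase.

I turn to where the step leads. The step has a reaction energy in electronic energy between the minima at the two ends of the path at B3LYP-D3(BJ)/def2-SVP in the gas phase that comes to 6.2 kcal/mol. It ends with a reaction energy in electronic energy between the minima at the two ends of the path at ωB97M-V/def2-TZVP//B3LYP-D3(BJ)/def2-SVP in the gas phase that comes to 4.3 kcal/mol.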